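The forecaster saw the two drawn structures, the list of bonds that change, the level of theory and the medium; no energy, distance or bond order of the calculation was at hand. The step is `C[C:2]([C:8](=[O:3])[NH2:1])=[C:6](O)O>>C[C:2](=[C:8]=[O:3])[C:6](O)(O)[NH2:1]`. In the reactant `C[C:2]([C:8]([NH2:1])=[O:3])=[C:6](O)O` the carbon C2 carries a methyl group, the amide carbon C8 and the carbon C6 with its two hydroxyl groups. In the product `C[C:2](=[C:8]=[O:3])[C:6]([NH2:1])(O)O` the amino nitrogen N1 sits on C6. C6-N1 forms and C8-N1 breaks. C6-C2 drops to a single bond, and C8-C2 rises to a double bond. The reacting atoms C8, C2, C6 and N1 make up a ring of four atoms at the transition state.

The forecaster reasoned that the step should be costly on several counts. It reasoned that the delocalisation within the amide and the conjugation of the double bond with the carbonyl group would both be given up. The forecaster judged that the cumulated product would be a high-energy species, and that its saturated carbon with three heteroatoms would be weakly stabilised. The forecaster pictured a tight ring of four atoms in which the lone pair on nitrogen would overlap poorly with C6. The two hydroxyl groups were expected to give the incoming nitrogen little help, and the methyl group was expected to be a spectator. On the position of the transition state, the forecaster argued that the nitrogen would have to be largely transferred before the cumulated system could form. With a product expected to lie above the reactant, the forecaster concluded that the transition state should be late. The new bond to C6 was expected to be fairly short there and the old bond to C8 clearly stretched.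

The geometry comes first. For the saddle point the calculation gives 2.00 Å for C6-N1 and 1.53 Å for C8-N1 at the transition state. For reference, the amide bond starts from a C8-N1 distance of 1.45 Å at the reactant end of the path, and the new bond ends at a C6-N1 distance of 1.45 Å at the product end of the path. How far each bond has changed is a matter of bond orders, and here by bond order is meant the Wiberg bond order in the IAO basis, by charge the IAO charge, at B3LYP-D3(BJ)/def2-SVP. The calculation gives a C6-N1 bond order of 0.41 at the transition state and a C8-N1 bond order of 0.83. In terms of progress, C6-N1 stands at 40% of its change in bond order, while C8-N1 stands at 17% of its change in bond order. As for the sequence, along the path C6-N1 changes before C8-N1, and the path runs in one stage. On the average of the two, the two forming and breaking bonds have made 29% of their change in bond order on average at the transition state. The skeleton shows a C6-C2 bond order of 1.08 and a C8-C2 bond order of 1.35.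

The energies come next, and for them the level is ωB97M-V/def2-TZVP//B3LYP-D3(BJ)/def2-SVP in the gas phase and the energies are given in electronic energy, unless something else is named; a barrier is counted from the minimum at the reactant end of the path. The calculation gives a 46.7 kcal/mol barrier in electronic energy above the minimum at the reactant end of the path at ωB97M-V/def2-TZVP//B3LYP-D3(BJ)/def2-SVP in the gas phase. The two ends of the path are separated by a reaction energy of 22.5 kcal/mol in electronic energy between the minima at the two ends of the path at ωB97M-V/def2-TZVP//B3LYP-D3(BJ)/def2-SVP in the gas phase.

The verdicts go item by item. On the height of the climb, the blind forecast of 58.0 kcal/mol for the barrier in electronic energy above the minimum at the reactant end of the path at ωB97M-V/def2-TZVP//B3LYP-D3(BJ)/def2-SVP in the gas phase came out 11.3 kcal/mol too high. On the forming bond, the blind forecast of 1.85 Å for C6-N1 at the transition state came out 0.15 Å too short, which counts as a hit. On the breaking bond, the forecast of 1.95 Å for C8-N1 came out 0.42 Å too long. On the place of the saddle point along the path, the blind forecast that the transition state would be late does not hold: this is an early transition state.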